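`[F:5][C:6][F:2].CC(=O)OCC(C)(C)[C:4]#[CH:7]`

C6-C7 and C6-C4 are the two bonds you have to make in `[F:5][C:6][F:2].CC(=O)OCC(C)(C)[C:4]#[CH:7]>>CC(=O)OCC(C)(C)[C:4]1=[CH:7][C@@:6]1([F:5])[F:2]`. The step drawn here, read from left to right, is an addition of a singlet carbene to an alkyne (a cyclopropene forms). And what has to break? No bond breaks outright: the C7-C4 triple bond drops to a double bond. What are the two molecules you start from? In `[F:5][C:6][F:2]` you have a single carbon, C6, bonded to F5 and F2 and to nothing else. In `[CH:7]#[C:4]C(C)(C)COC(C)=O` the triple bond runs between C7, the alkyne end that bears a hydrogen, and C4, which bears a quaternary carbon. That quaternary carbon carries two methyl groups and a methylene group, and the methylene group is tied through oxygen to an acetyl group, giving an acetate ester. What do you get? In `CC(=O)OCC(C)(C)[C:4]1=[CH:7][C:6]1([F:5])[F:2]` you find a new three-membered ring made of C4, C6 and C7, with F5 and F2 on C6, the hydrogen on C7 and the quaternary carbon on C4. Gas phase, electronic energies, barriers from the separated molecules; the geometries come from B3LYP-D3(BJ)/def2-SVP. This step's barrier is 9.8 kcal/mol at M06-2X/def2-TZVP and 11.5 kcal/mol at ωB97M-V/def2-TZVP: it moves by +1.7 kcal/mol. For that change the class's median is +1.6 kcal/mol over 82 steps computed alike; eight of ten lie between +1.0 kcal/mol and +1.9 kcal/mol; this step lies inside that span. The barrier at ωB97M-V/def2-TZVP of a next step computed alike is estimated by its barrier at M06-2X/def2-TZVP with the class's median added, give or take 0.6 kcal/mol: in the class itself that held for eight of ten or more of the steps. With nothing added this step's barrier at M06-2X/def2-TZVP lies 1.7 kcal/mol from the one at ωB97M-V/def2-TZVP; the class's median brings it to 11.4 kcal/mol, which is 0.1 kcal/mol off: within the allowance. This step is itself among the 82 steps counted.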